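Groups around the reacting atoms, from the drawing: `COC(=O)[CH-:9][S@+:7](C)[CH2:4][C:8](F)=[CH2:5]>>COC(=O)[C@H:9]([CH2:5][C:8](F)=[CH2:4])[S:7]C`. C9 carries the formal negative charge, a hydrogen and the ester group, and it is bonded to S7. S7 carries the formal positive charge and a methyl group, and it also holds C4. C4 is a methylene joined to C8, C8 bears the fluorine, and C5 is the methylene end of the double bond to C8. Across the arrow, C5-C9 forms, C4-S7 breaks, C5-C8 drops to a single bond and C8-C4 rises to a double bond. S7 ends as a neutral sulfur holding its methyl group and C9.

As drawn, from left to right, this step is a [2,3]-sigmatropic rearrangement of an allylic sulfonium or ammonium ylide.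

The forecaster reasoned that the separated charges of the ylide would be discharged as the bonds reorganise. The forecaster reasoned that the ester group would raise the barrier somewhat, since the nucleophilic carbon would be less reactive. It judged the sulfonium centre an excellent leaving group. The forecaster thought the fluorine on C8 would make the attacked alkene slightly electron-poor and help the attack by C9. For the overall energy change, the forecaster argued that converting the ylide into a neutral sulfide should be strongly exothermic. It expected the lost ester conjugation to trim that. It reasoned that a stronger carbon-carbon bond would replace a weaker carbon-sulfur bond.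

Now for the energies. Unless something else is named, an energy here is an electronic energy at ωB97M-V/def2-TZVP on geometries from B3LYP-D3(BJ)/def2-SVP in the gas phase, and a barrier is counted from the reactant at its lowest located minimum. The calculation gives a 15.5 kcal/mol barrier in electronic energy above the reactant at its lowest located minimum at ωB97M-V/def2-TZVP//B3LYP-D3(BJ)/def2-SVP in the gas phase. The blind forecast of 13.0 kcal/mol for the barrier in electronic energy above the reactant at its lowest located minimum at ωB97M-V/def2-TZVP//B3LYP-D3(BJ)/def2-SVP in the gas phase was 2.5 kcal/mol too low.

Zero-point energy comes in next, and the step shows a 14.5 kcal/mol barrier in electronic energy with zero-point energy above the reactant at its lowest located minimum at ωB97M-V/def2-TZVP//B3LYP-D3(BJ)/def2-SVP in the gas phase. For enthalpy, the step has a 14.3 kcal/mol barrier in enthalpy above the reactant at its lowest located minimum at ωB97M-V/def2-TZVP//B3LYP-D3(BJ)/def2-SVP in the gas phase. Going from electronic energy to enthalpy at B3LYP-D3(BJ)/def2-SVP in the gas phase lowers the barrier, counted from the reactant at its lowest located minimum, by 1.2 kcal/mol.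

The free energy of activation is the free-energy gap between the saddle point and the reactant, the quantity that enters the rate of the step. In the harmonic treatment, the step carries a 15.0 kcal/mol barrier in free energy (harmonic, 1 atm) above the reactant at its lowest located minimum at ωB97M-V/def2-TZVP//B3LYP-D3(BJ)/def2-SVP in the gas phase. Treating the low modes after Grimme gives a 14.8 kcal/mol barrier in free energy (low modes after Grimme, 1 atm) above the reactant at its lowest located minimum at ωB97M-V/def2-TZVP//B3LYP-D3(BJ)/def2-SVP in the gas phase. The standard state comes last, with a 15.0 kcal/mol barrier in free energy (harmonic, 1 M) above the reactant at its lowest located minimum at ωB97M-V/def2-TZVP//B3LYP-D3(BJ)/def2-SVP in the gas phase in the harmonic treatment. With the Grimme low modes, the calculation has a 14.8 kcal/mol barrier in free energy (low modes after Grimme, 1 M) above the reactant at its lowest located minimum at ωB97M-V/def2-TZVP//B3LYP-D3(BJ)/def2-SVP in the gas phase. Going from electronic energy to free energy (low modes after Grimme, 1 M) at B3LYP-D3(BJ)/def2-SVP in the gas phase moves the barrier, counted from the reactant at its lowest located minimum, by 0.7 kcal/mol, which counts as about the same.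

Where does the count begin? All the barriers so far start at the reactant's lowest minimum. The path itself starts elsewhere, and from that end the step has an 8.6 kcal/mol barrier in electronic energy above the minimum at the reactant end of the path at ωB97M-V/def2-TZVP//B3LYP-D3(BJ)/def2-SVP in the gas phase.

Where does the step lead? The path has a reaction energy of -41.7 kcal/mol in electronic energy between the minima at the two ends of the path at B3LYP-D3(BJ)/def2-SVP in the gas phase. The step shows a reaction energy of -40.5 kcal/mol in electronic energy between the minima at the two ends of the path at ωB97M-V/def2-TZVP//B3LYP-D3(BJ)/def2-SVP in the gas phase. The calculation also has a reaction energy of -35.3 kcal/mol in electronic energy between the separate, relaxed molecules of the two sides at ωB97M-V/def2-TZVP//B3LYP-D3(BJ)/def2-SVP in the gas phase. The blind forecast of -44.0 kcal/mol for the reaction energy in electronic energy between the separate, relaxed molecules of the two sides at ωB97M-V/def2-TZVP//B3LYP-D3(BJ)/def2-SVP in the gas phase was 8.7 kcal/mol too low.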